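`C[B@@H-:8](C1OCCO1)[N+:4](C)=[CH2:2]`

H8-C2 forms in the step `C[B@@H-:8](C1OCCO1)[N+:4](C)=[CH2:2]>>C[B:8](C1OCCO1)[N:4](C)[CH3:2]`. B8-H8 breaks in the same step. On the left, B8 carries a methyl group, a five-membered ring with two oxygen atoms, H8 and N4, and the formal charges are a minus on B8 and a plus on N4. C2 is a methylene end, doubly bonded to N4, and N4 also bears a methyl group. On the right, the former H8 is bonded to C2, C2-N4 drops to a single bond, B8 has three neighbours and both formal charges are gone. The step drawn here, read from left to right, is a hydride shift from boron to carbon in the Lewis adduct of a borane and an imine. The step starts from the Lewis adduct of the borane and the imine, and the B-N bond stays; the saddle point and the path are computed here for that adduct alone, in the gas phase.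

The saddle point and the minima on both sides were optimised at B3LYP-D3(BJ)/def2-SVP, and every other level in this account is a single point on those structures. How high is the barrier for carrying H8 from B8 to C2? How far does that number differ from one level to the next? What follows is electronic energy at B3LYP-D3(BJ)/def2-SVP in the gas phase, with each barrier counted from the reactant at its lowest located minimum, wherever nothing else is named. The calculation at the geometry's own level gives a 32.2 kcal/mol barrier in electronic energy above the reactant at its lowest located minimum at B3LYP-D3(BJ)/def2-SVP in the gas phase. A change of basis set alone yields a 32.5 kcal/mol barrier in electronic energy above the reactant at its lowest located minimum at B3LYP-D3(BJ)/6-31G(d)//B3LYP-D3(BJ)/def2-SVP in the gas phase. A further basis set brings a 32.9 kcal/mol barrier in electronic energy above the reactant at its lowest located minimum at B3LYP-D3(BJ)/def2-TZVP//B3LYP-D3(BJ)/def2-SVP in the gas phase. Another functional, with the original basis set, comes to a 30.1 kcal/mol barrier in electronic energy above the reactant at its lowest located minimum at PBE0-D3(BJ)/def2-SVP//B3LYP-D3(BJ)/def2-SVP in the gas phase. The last single point changes functional and basis set in one move and delivers a 31.9 kcal/mol barrier in electronic energy above the reactant at its lowest located minimum at ωB97M-V/def2-TZVP//B3LYP-D3(BJ)/def2-SVP in the gas phase.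

What of the far end of the path, where `CB(C1OCCO1)N(C)C` stands with its neutral three-coordinate boron? The geometry's own level assigns a reaction energy of -26.7 kcal/mol in electronic energy between the reactant and the product, each at its lowest located minimum at B3LYP-D3(BJ)/def2-SVP in the gas phase. The first change of basis set gives a reaction energy of -25.9 kcal/mol in electronic energy between the reactant and the product, each at its lowest located minimum at B3LYP-D3(BJ)/6-31G(d)//B3LYP-D3(BJ)/def2-SVP in the gas phase. The second gives a reaction energy of -25.8 kcal/mol in electronic energy between the reactant and the product, each at its lowest located minimum at B3LYP-D3(BJ)/def2-TZVP//B3LYP-D3(BJ)/def2-SVP in the gas phase. The other functional yields a reaction energy of -28.1 kcal/mol in electronic energy between the reactant and the product, each at its lowest located minimum at PBE0-D3(BJ)/def2-SVP//B3LYP-D3(BJ)/def2-SVP in the gas phase. The last single point arrives at a reaction energy of -26.7 kcal/mol in electronic energy between the reactant and the product, each at its lowest located minimum at ωB97M-V/def2-TZVP//B3LYP-D3(BJ)/def2-SVP in the gas phase.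

Each barrier can now be set beside the value from the level of the geometry, in the same order. For the first basis set, set against B3LYP-D3(BJ)/def2-SVP, B3LYP-D3(BJ)/6-31G(d)//B3LYP-D3(BJ)/def2-SVP moves the barrier, counted from the reactant at its lowest located minimum, by 0.3 kcal/mol: the two values count as about the same; both barriers are in electronic energy in the gas phase. The second basis set is next in the calculation: set against B3LYP-D3(BJ)/def2-SVP, B3LYP-D3(BJ)/def2-TZVP//B3LYP-D3(BJ)/def2-SVP moves the barrier, counted from the reactant at its lowest located minimum, by 0.7 kcal/mol: the two values count as about the same; both barriers are in electronic energy in the gas phase. Turning to the other functional, set against B3LYP-D3(BJ)/def2-SVP, PBE0-D3(BJ)/def2-SVP//B3LYP-D3(BJ)/def2-SVP lowers the barrier, counted from the reactant at its lowest located minimum, by 2.1 kcal/mol; both barriers are in electronic energy in the gas phase. For the last single point, set against B3LYP-D3(BJ)/def2-SVP, ωB97M-V/def2-TZVP//B3LYP-D3(BJ)/def2-SVP moves the barrier, counted from the reactant at its lowest located minimum, by 0.3 kcal/mol: the two values count as about the same; both barriers are in electronic energy in the gas phase.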